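Which bonds have to be made and broken, atom by atom, in `C[Si](C)(C)C[C:4]1=[CH:1][C@H:9](C)[N:6]=[N:2][CH2:8]1>>C[Si](C)(C)C[C:4](/[CH:1]=[CH:9]\C)=[CH2:8].[N:2]#[N:6]`?

The step drawn here, read from left to right, is a retro-Diels-Alder loss of dinitrogen from a 3,6-dihydropyridazine to a diene.

Two bonds break: C9-N6 and C8-N2. Each joins a ring carbon to a ring nitrogen. No bond forms between atoms that were unbonded in the reactant. The remaining changes are changes of order among bonds already present. C9-C1 rises to a double bond. C4-C8 rises to a double bond. N2-N6 rises to a triple bond. C1-C4 drops to a single bond.

What does the starting molecule look like? The reactant `C[C@H:9]1[CH:1]=[C:4](C[Si](C)(C)C)[CH2:8][N:2]=[N:6]1` holds one six-membered ring, made of four carbons and two nitrogens. Going round that ring, the atoms run C4, C1, C9, N6, N2, C8, and C8 is bonded back to C4. The double bonds drawn in it are C1-C4 and N2-N6. The two nitrogens sit side by side, with N6 bonded to C9 and N2 bonded to C8.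

What comes out at the other end? There are two molecules. N2 and N6 leave as dinitrogen, `N#N`. The four carbons remain as the open-chain diene `[CH2:8]=[C:4](/[CH:1]=[CH:9]\C)C[Si](C)(C)C`, in which the chain runs C8, C4, C1, C9 and ends in the methyl group on C9. C8 is now a terminal methylene end. In the diene, the C9-C1 double bond is drawn with C4 and that methyl group cis to each other.

What do the reacting atoms carry? C9 bears a methyl group and one hydrogen, and it is the one stereocentre of the reactant, drawn with a defined configuration. In the diene, C9 keeps the methyl group and the hydrogen and is no longer a stereocentre. C8 bears two hydrogens and no other group. The two carbons that part from nitrogen therefore differ as drawn: one is substituted and the other is a plain methylene. C1 bears one hydrogen. C4 bears no hydrogen; it carries a trimethylsilylmethyl group, whose methylene is attached directly to C4. That group stands next to C8 and C1, and its own bonds are the same on both sides of the reaction. N2 and N6 bear no substituent.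

Energies are electronic, at B3LYP-D3(BJ)/def2-SVP in the gas phase, counted from the minimum at the reactant end of the path; how far a bond has come means the share made of its change in Wiberg bond order between the path's two ends. The barrier comes to 12.7 kcal/mol, the reaction energy to -30.7 kcal/mol. The saddle point has C9-N6 at 1.84 Å (bond order 0.56) and C8-N2 at 1.88 Å (bond order 0.56).

On the mean the two breaking bonds have come 41% of their way at the saddle point; the 274 steps of its class computed alike show a median of 38%, eight of ten between 35% and 41%: this step lies at the upper edge of that span, within a point of its end. Halved at the median of their reaction energies, -31.5 kcal/mol, these steps show a median of 38% at the saddle points of the more downhill half and of 39% in the other half: within a point of each other: in this class the two halves do not part; this step is of the less downhill half. From class to class: of the 87 classes computed alike, the third whose median reaction energies are the most downhill (-107.9 kcal/mol to -31.5 kcal/mol) has its classes' saddle points at a median of 27%, the middle third 39%, the third at the uphill end (-9.5 kcal/mol to +39.7 kcal/mol) 51%; this step's class, at -31.5 kcal/mol, is of the first third; for related steps textbooks know this direction, the more downhill the earlier the saddle point, as the Hammond postulate. In this step's class the bonds have come within 3 points of the class's median in eight of ten or more of the steps: so much to allow for on a next step of the class.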